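Start with the bonds to be made and broken, and read them by their atom labels off this reaction: `c1n[cH:2][n:5][n:6][cH:1]1.COC[C:4]#[CH:8]>>COC[c:4]1[cH:2]nc[cH:1][cH:8]1.[N:6]#[N:5]`. As drawn, from left to right, this step is a Diels-Alder reaction of a triazine or pyridazine with an alkyne in which dinitrogen leaves in the same kinetic step. From the saddle point the path followed at this level leads down to the aromatic ring and dinitrogen and passes the bicyclic adduct's geometry without stopping at a minimum. Which bonds are new on the product side? C1-C8 and C2-C4 form. Which are gone? C1-N6 and N5-C2 break. Now, what are the molecules? On the left you have a triazine, a six-membered ring of three carbons and three nitrogens, with a hydrogen on each carbon. In this ring C1 is bonded to N6, C2 is bonded to N5, and N5 and N6 are neighbours. C2 has the third ring nitrogen as its other ring neighbour. Beside the triazine stands a terminal alkyne: C8 carries a hydrogen, and C4 carries a methoxymethyl group. On the right you find two molecules. One is a pyridine, a six-membered ring of five carbons and one nitrogen. What do you see around C4 in that ring? C4 bears the methoxymethyl group and stands between C2 and C8, and C2 has the ring nitrogen as its other ring neighbour. The triple bond C8-C4 of the alkyne is an aromatic ring bond here. The other molecule is dinitrogen, made of N5 and N6 and drawn with a triple bond.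

The two levels differ in how the energy is computed, not in the structures: the geometries are those of B3LYP-D3(BJ)/def2-SVP; a reaction energy is the difference between the separate, relaxed molecules of the two sides; electronic energies in the gas phase are used throughout. From B3LYP-D3(BJ)/def2-SVP to ωB97M-V/def2-TZVP this step's reaction energy goes from -101.2 kcal/mol to -102.3 kcal/mol, a shift of -1.1 kcal/mol. Within the class, over 296 counted steps, the median shift is -1.8 kcal/mol, with eight of ten between -2.9 kcal/mol and -1.0 kcal/mol; this step, one of those counted, lies inside that span. On a further step of the class, the estimate of the reaction energy at ωB97M-V/def2-TZVP is the value at B3LYP-D3(BJ)/def2-SVP less 1.8 kcal/mol, allowing 1.1 kcal/mol, that span's farthest reach from its median; that margin is on the change of level alone; a margin of more than half the median (1.1 kcal/mol on 1.8 kcal/mol) leaves the sign of the shift settled in eight cases of ten and its size open between -2.9 kcal/mol and -1.0 kcal/mol: what carries over is which way, not how far. Worked on this step, -101.2 kcal/mol less 1.8 kcal/mol makes -103.0 kcal/mol, against -102.3 kcal/mol at ωB97M-V/def2-TZVP, a gap of 0.7 kcal/mol, inside the margin; without the median shift the two values lie 1.1 kcal/mol apart.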